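Which bonds change in this step, how high is its barrier, and what do I allow for on a next step of the same kind?

In `C[Si](C)(C)C[CH2:3][C:5][N:8](C)C>>C[Si](C)(C)C/[CH:3]=[CH:5]/[N:8](C)C`, the bond to be made is H3-C5 and the bond to be broken is H3-C3. The step drawn here, read from left to right, is a 1,2-shift of hydrogen in a singlet carbene.

Let us read the left-hand structure atom by atom. C5 is the carbene carbon: as drawn it has two neighbours, C3 and N8, and it bears no hydrogen. N8 is the nitrogen of a dimethylamino group, so it carries two methyl groups besides C5. C3 is a methylene carbon with two hydrogens, H3 and a second one that has no label. Its remaining bond goes to another methylene carbon, and that carbon is attached to a silicon atom bearing three methyl groups. Silicon therefore stands two bonds from C3 and three bonds from C5. The molecule is neutral and has no ring.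

The two atoms that exchange H3 are directly bonded to each other. The silicon atom, its three methyl groups, the methylene carbon beside it and the two methyl groups on N8 appear unchanged on both sides of the arrow, and the two structures are isomers.

In the product, C3-C5 rises to a double bond. C5 now bears the former H3 and N8, and C3 bears its unnamed hydrogen and the trimethylsilylmethyl group. As drawn, the dimethylamino group and the trimethylsilylmethyl group stand on opposite sides of the new double bond.

On geometries from B3LYP-D3(BJ)/def2-SVP throughout: electronic energies in the gas phase, with barriers from the reactant at its lowest located minimum. The barrier of this step: 28.2 kcal/mol at B3LYP-D3(BJ)/def2-SVP; 30.1 kcal/mol at ωB97M-V/def2-TZVP; the move, +1.9 kcal/mol. For that change the class's median is +0.8 kcal/mol over 117 steps computed alike; eight of ten lie between -0.7 kcal/mol and +2.2 kcal/mol; this step lies inside that span. For a next step of this class computed alike: add the class's median to the barrier at B3LYP-D3(BJ)/def2-SVP and allow for 1.5 kcal/mol: in eight of ten or more of these steps the sum lay that near the barrier at ωB97M-V/def2-TZVP. On this step itself 28.2 kcal/mol with the median added gives 29.0 kcal/mol, 1.1 kcal/mol from the 30.1 kcal/mol at ωB97M-V/def2-TZVP: within that allowance; with nothing added the two barriers lie 1.9 kcal/mol apart; this step is itself among the 117 steps counted.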